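Study notes on one step, written so that I can redo it from the structures alone. In the aldehyde `C[CH:6]=[O:8]`, C6 carries a methyl group and one hydrogen and is double-bonded to O8. In the enol `C[C:7](C)=[C:2](C)[OH:1]`, C2 carries a methyl group and the hydroxyl oxygen O1, and O1 bears H1. C2 is double-bonded to C7, and C7 carries two methyl groups. The drawn product `C[C:2](=[O:1])[C:7](C)(C)[CH:6](C)[OH:8]` has a ketone carbonyl at C2, a hydroxyl group at C6, and C7 as a quaternary carbon between them.

Reading the two sides against each other: C7-C6 forms, H1-O8 forms and O1-H1 breaks. C2-C7 drops to a single bond, C2-O1 rises to a double bond and C6-O8 drops to a single bond. The reacting atoms form a ring of six atoms at the transition state. Going round it: O1 to C2, C2 to C7, C7 to C6, C6 to O8, O8 to H1, and H1 back to O1.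

From the structures alone, what should happen? The forecaster reasoned that separated ions would be unaffordable, so it expected a single stage with one transition state and no charged intermediate. The forecaster thought the three methyl groups of the enol should make it a reasonably good nucleophile and lower the barrier. The forecaster assumed the aldehyde carbon would be a fairly electrophilic target. It reasoned that the quaternary carbon at C7 would push the barrier back up. The forecaster judged that these effects would leave the barrier near the middle of what neutral six-membered additions should cost. The forecaster expected C7-C6 to run ahead of H1-O8. It reasoned that charge would build across the ring as C7 approached C6, and that H1 would slide across only then. The forecaster judged that the transition state would be central, with a partly formed carbon-carbon bond.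

Now to the calculation. What follows is electronic energy at B3LYP-D3(BJ)/def2-SVP in the gas phase wherever nothing else is named, with each barrier counted from the complex of the two partners. Bond orders are Wiberg bond orders in the IAO basis and charges are IAO charges.

How many stages does the path have? The blind forecast that the path would run in one stage holds: the path has a single stage.

Where does the top of the climb lie? The transition state lies at 50% of the stretch of the path in which the bonds change. The atoms to look at there are C7 and C6, then H1 with O1 and O8. At 50% of the stretch of the path in which the bonds change the electronic energy at B3LYP-D3(BJ)/def2-SVP in the gas phase is 13.3 kcal/mol above the complex of the two partners, with C7-C6 at 2.11 Å (bond order 0.41), H1-O8 at 1.29 Å (0.36), O1-H1 at 1.14 Å (0.50). For its place on the path, the blind forecast that the transition state would be central holds: judged by how far the bond changes have come, the transition state is central.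

In what sequence do the three bonds at the reacting centres go? C7-C6 is half changed at 53% of the stretch of the path in which the bonds change, H1-O8 is half changed at 53% of that stretch, and O1-H1 is half changed at 53% of that stretch. The blind forecast that C7-C6 would change before H1-O8 along the path stays open: the calculation does not settle it.

How high is the top, then? The climb comes out as a 13.3 kcal/mol barrier in electronic energy above the complex of the two partners at B3LYP-D3(BJ)/def2-SVP in the gas phase. Beside it stands a 16.0 kcal/mol barrier in electronic energy above the complex of the two partners at ωB97M-V/def2-TZVP//B3LYP-D3(BJ)/def2-SVP in the gas phase. The blind forecast of 24.0 kcal/mol for the barrier in electronic energy above the complex of the two partners at B3LYP-D3(BJ)/def2-SVP in the gas phase was 10.7 kcal/mol too high.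

A later point on the stretch is the next place to read the same three bonds, with the same atoms in view. At 99% of the stretch of the path in which the bonds change the electronic energy at B3LYP-D3(BJ)/def2-SVP in the gas phase is 11.0 kcal/mol below the complex of the two partners, with C7-C6 at 1.64 Å (bond order 0.89), H1-O8 at 0.98 Å (0.77), O1-H1 at 1.68 Å (0.10). At 99% of that stretch the path is not yet at its end: the energy there lies 6.0 kcal/mol above the minimum at the product end of the path. The calculation gives a reaction energy of -17.0 kcal/mol in electronic energy between the minima at the two ends of the path at B3LYP-D3(BJ)/def2-SVP in the gas phase.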